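`c1cc([CH:10]=[CH2:7])co1.C[C:5](=[O:1])[O:6][OH:8]>>c1cc([C@H:10]2[CH2:7][O:8]2)co1.C[C:5]([OH:1])=[O:6]` A furan ring bearing a vinyl group meets peracetic acid, whose carbonyl carbon carries a hydroperoxy group; the products drawn are an oxirane on the furan ring and acetic acid. Three bonds form, C7-O8, C10-O8 and H8-O1, and two break, O8-H8 and O8-O6. In the calculation where the path begins and where it ends, the molecules lie side by side in one complex.

Bond by bond, the Wiberg order (IAO basis, at B3LYP-D3(BJ)/def2-SVP) at the reactant end of the path, then at the transition state, then at the product end: C7-O8 0.01, 0.39, 0.93; C10-O8 0.00, 0.18, 0.88; H8-O1 0.07, 0.14, 0.73; O8-H8 0.78, 0.72, 0.12; O8-O6 0.98, 0.52, 0.00; O6-C5 1.09, 1.31, 1.72; C7-C10 1.89, 1.48, 0.99; C5-O1 1.75, 1.59, 1.16. O8-O6 is the peroxide link of the peracid and O8-H8 is the bond from the terminal oxygen to its hydrogen; of the bonds that form or break, O8-O6, which breaks, has come furthest at the transition state, 47% of its change in bond order, and O8-H8, which breaks, least, 8%. Over the bonds that form or break (C7-O8, C10-O8, H8-O1, O8-H8 and O8-O6), and not over those that only change their order, the synchronicity at the transition state comes to 0.63; at 1 all of them would have gone through the same share of their change in bond order.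

Again reactant end, transition state, product end of the path: the named atoms' IAO charges, at B3LYP-D3(BJ)/def2-SVP, in e: C7 -0.30, -0.18, -0.07; C10 -0.12, -0.07, 0.07; O8 -0.33, -0.37, -0.39; H8 0.35, 0.34, 0.34; O6 -0.16, -0.33, -0.50; C5 0.52, 0.52, 0.53; O1 -0.44, -0.52, -0.47. O6 is the oxygen that joins the acetyl carbon C5 to the terminal oxygen O8 in the peracid and is drawn as the carbonyl oxygen of acetic acid; among the named atoms O6 has become more negative by 0.17 e on the way to the transition state, more than any other. C7 is the methylene end of the vinyl group, joined to C10, the carbon that sits on the furan ring; the largest shift toward positive charge among the named atoms on the way to the transition state is C7's: 0.12 e. Reactant end of the path, transition state, product end: in that order, the sum of the Wiberg orders of the changing bonds that end at one atom: O6 (O8-O6 and O6-C5): 2.07, 1.83, 1.72, the transition state's neither the lowest nor the highest of the three by as much as 0.10; C7 (C7-O8 and C7-C10): 1.90, 1.87, 1.92, all three within 0.10 of each other. For the transfer of O8 from the peracid to the vinyl group the calculation gives a barrier of 24.4 kcal/mol in electronic energy above the separated molecules at ωB97M-V/def2-TZVP//B3LYP-D3(BJ)/def2-SVP in the gas phase.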